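The step as drawn is `C/C(c1ccco1)=[C:2]1/[CH2:6][C:7](=O)[O:9]1>>CC(c1ccco1)=[C:2]=[CH2:6].O=[C:7]=[O:9]`. The step drawn here, read from left to right, is a loss of carbon dioxide from a 4-alkylidene beta-lactone to an allene. C2 carries an exocyclic double bond to a carbon that bears a methyl group and a furan ring, joined through the furan carbon next to the furan oxygen. C2 has two ring neighbours, the methylene carbon C6 and the oxygen O9. C6 bears two hydrogens and links C2 to C7. C7 is a carbonyl carbon, with its doubly bonded oxygen outside the ring and a single bond to O9. The ring in the reactant has four members. Two of its bonds are lost in this step: C6-C7 breaks, and O9-C2 breaks. C6-C2 rises to a double bond, which leaves C2 as the central carbon of the allene `[CH2:6]=[C:2]=C(C)c1ccco1`, with double bonds to C6 and to the carbon bearing the methyl group and the furan ring. C7-O9 rises to a double bond, and C7 departs in `O=C=O`, bearing two doubly bonded oxygens. Both barriers are electronic energies in the gas phase, counted from the reactant at its lowest located minimum, on geometries from B3LYP-D3(BJ)/def2-SVP. At B3LYP-D3(BJ)/def2-SVP this step's barrier is 49.5 kcal/mol, at B3LYP-D3(BJ)/def2-TZVP 45.6 kcal/mol: a move by -3.9 kcal/mol. The class's own record, 60 steps computed alike: a median move of -3.6 kcal/mol, eight of ten from -4.1 kcal/mol to -2.8 kcal/mol: this step lies inside that span. The barrier at B3LYP-D3(BJ)/def2-TZVP of a next step computed alike is estimated by its barrier at B3LYP-D3(BJ)/def2-SVP with the class's median added, give or take 0.8 kcal/mol: the sum lay that near in eight of ten or more of the steps counted. If nothing is added, this step's barrier at B3LYP-D3(BJ)/def2-SVP is 3.9 kcal/mol off the one at B3LYP-D3(BJ)/def2-TZVP; the sum with the median, 45.9 kcal/mol, is 0.3 kcal/mol off, within the allowance. This step belongs to the 60 steps counted. This step's barrier is better taken from ωB97M-V/def2-TZVP, which on the same geometries gives 53.0 kcal/mol.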